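What has to change in `c1(ccccc1)-c1nn(-c2ccccc2)c(-c2c([c:5]c(c(OC)c2OC)OC)OC[CH:8]=[CH2:2])c1>>n1n(c(-c2c(OC)c(c(OC)[c:5]3[CH2:2][CH:8]COc23)OC)cc1-c1ccccc1)-c1ccccc1`, how long are the reacting bonds at the transition state, and what is the barrier?

C2-C5 forms and C2-C8 falls to a single bond; as drawn, no bond breaks. In kind, the step is a closure of a six-membered ring by an aryl radical at an allyl group. In the reactant, C5 is the ring carbon drawn with the unpaired electron, and C2 is the terminal methylene carbon of the allyl group. In the product, the unpaired electron is drawn on C8. The allyl group is tied through its oxygen to the ring carbon next to C5, so the new bond closes a ring. On its other side, C5 has a neighbour that carries a methoxy group. Beyond the oxygen-bearing carbon stands the carbon that holds the pyrazole ring, which itself carries two phenyl groups.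

How close do C2 and C5 come at the transition state, and how long is C2-C8 there? The allyl double bond appears in the calculation with C2-C8 at 1.32 Å at the path's start. The forming bond then appears with C2-C5 of length 2.27 Å at the saddle point, and the allyl bond with C2-C8 at 1.35 Å at the saddle point. The closed ring has C2-C5 at 1.51 Å at the end of the path and C2-C8 at 1.48 Å at the product end of the path.

That leaves the energy: how high is the barrier, and where does the step come out? For these questions, the scale is gas-phase electronic energy, from the reactant-side minimum. Energies and coordinates are those of a neural network potential named OrbMol v2. The closure of the ring has an 8.8 kcal/mol barrier. The step as a whole comes out with a reaction energy of -33.4 kcal/mol between the path's two minima. The path began from a single initial conformer. The potential approximates ωB97M-V with def2-TZVPD.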